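What did the forecaster have in hand, and what was withheld? It saw the drawn structures, the bonds that change and the question to be answered; it saw no number of the calculation. The starting ether is `C=CCOc1cccc(F)c1`, the product `C=CC[C@H]1C(=O)C=CC=C1F`, and with labels the step is `F[c:10]1[cH:13][cH:9][cH:1][c:11]([O:4][CH2:6][CH:2]=[CH2:8])[cH:3]1>>F[C:10]1=[CH:13][CH:9]=[CH:1][C:11](=[O:4])[C@@H:3]1[CH2:8][CH:2]=[CH2:6]`.

What can anyone read off these drawings? An allyl group hangs on the ether oxygen O4 through C6. The ring carbon C3 stands next to C11, which bears O4, and next to C10, which bears the fluorine. O4-C6 breaks. C3-C8 forms. C11-O4 rises to a double bond, and C6-C2 rises to a double bond, while C2-C8 drops to a single bond. The reacting atoms C3, C11, O4, C6, C2 and C8 make a ring of six, and the shape of the transition state is a chair.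

How high would the climb be? The forecaster reasoned that the ring gives up its special stabilization on the way to the dienone, and it reasoned that the new carbonyl group at C11 would repay only part of that. The forecaster thought the fluorine beside C3 would pull density away from that carbon, so it expected the barrier to stand a little above that of an ether without fluorine.

How long would the two changing bonds be at the saddle point? The forecaster argued that the polar carbon-oxygen bond should weaken readily and would need only a limited stretch. The new carbon-carbon bond was expected to stay long, because the forecaster pictured C3 as reluctant to pyramidalize. With neither change expected to have gone a great distance, the forecaster concluded that the transition state should lie in the middle of the path.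

What has to be known next is the geometry itself. The calculation gives C3-C8 at 2.20 Å and O4-C6 at 2.10 Å at the transition state. For reference, the breaking bond starts with O4-C6 at 1.42 Å at the reactant end of the path, and the new bond ends with C3-C8 at 1.56 Å at the product end of the path.

Lengths alone do not say how much bonding is left. A convention is needed: the charges are IAO charges and the bond orders are of Wiberg's kind, in the IAO basis, at B3LYP-D3(BJ)/def2-SVP. The calculation then gives a bond order of 0.31 for O4-C6 at the transition state and a bond order of 0.37 for C3-C8. In terms of progress, O4-C6 has covered 68% of the way to its product bond order, and C3-C8 has covered 39% of the way to its product bond order. On the sequence, along the path O4-C6 changes before C3-C8, and along the path the bonds change in one stage. The calculation also gives a synchronicity of 0.73 at the transition state. Where does the charge go? On the oxygen the calculation finds -0.33 e on O4 at the reactant end of the path and then -0.44 e on O4 at the transition state.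

Now the energy, which needs its own convention: unless something else is named, an energy here is an enthalpy at ωB97M-V/def2-TZVP on geometries from B3LYP-D3(BJ)/def2-SVP in the gas phase, and a barrier is counted from the minimum at the reactant end of the path. The calculation gives a barrier of 37.6 kcal/mol in enthalpy above the minimum at the reactant end of the path at ωB97M-V/def2-TZVP//B3LYP-D3(BJ)/def2-SVP in the gas phase. The step as a whole comes with a reaction energy of 9.2 kcal/mol in enthalpy between the minima at the two ends of the path at ωB97M-V/def2-TZVP//B3LYP-D3(BJ)/def2-SVP in the gas phase.

What became of each guess? On the height, the blind forecast of 34.0 kcal/mol for the barrier in enthalpy above the minimum at the reactant end of the path at ωB97M-V/def2-TZVP//B3LYP-D3(BJ)/def2-SVP in the gas phase came out 3.6 kcal/mol too low. On the carbon-carbon bond, the blind forecast of 2.25 Å for C3-C8 at the transition state came out 0.05 Å too long, which counts as a hit. On the carbon-oxygen bond, the forecast of 1.95 Å for O4-C6 came out 0.15 Å too short, which counts as a hit. On the place of the saddle point along the path, the blind forecast that the transition state would be central holds: this is a central transition state.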